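In the reaction `C[SiH:8](C)[C@@H:7]1[CH:3]=[CH:1][CH:2]=[C:6]1c1ccco1>>C[SiH:8](C)[C@:6]1(c2ccco2)[CH:7]=[CH:3][CH:1]=[CH:2]1`, the bond Si8-C6 forms and the bond Si8-C7 breaks. As drawn, from left to right, this step is a [1,5]-sigmatropic shift of a silyl group around a cyclopentadiene ring. The reactant `C[SiH:8](C)[C@@H:7]1[CH:3]=[CH:1][CH:2]=[C:6]1c1ccco1` has a ring of five carbon atoms, running C7, C3, C1, C2, C6 and back to C7. C7 is the one saturated ring atom: it bears a hydrogen atom and the silyl group, and its ring neighbours are C3 and C6. The two ring double bonds of the reactant lie between C3 and C1 and between C2 and C6. C6 is an alkene carbon and carries a furan ring, attached through the furan carbon next to the oxygen atom. Silicon, Si8, bears two methyl groups and one hydrogen atom, and all three stay on it through the step. The ring atoms C3, C1 and C2 each bear one hydrogen atom in both structures, and none of the bonds of the furan ring changes. C6 and C7 are directly bonded neighbours, so the silyl group passes between two adjacent ring carbons. The ring double bonds shift with it: C7-C3 rises to a double bond, C2-C1 rises to a double bond, C6-C2 drops to a single bond and C1-C3 drops to a single bond. In the product `C[SiH:8](C)[C:6]1(c2ccco2)[CH:7]=[CH:3][CH:1]=[CH:2]1`, C6 is the saturated ring atom and bears both the silyl group and the furan ring, while C7 is now an alkene carbon bearing its hydrogen atom. On geometries from B3LYP-D3(BJ)/def2-SVP throughout: electronic energies in the gas phase, with barriers from the reactant at its lowest located minimum. This step's barrier reads 17.5 kcal/mol at B3LYP-D3(BJ)/def2-SVP and 14.8 kcal/mol at ωB97M-V/def2-TZVP, a move by -2.7 kcal/mol. The 212 steps of its class computed alike show -1.7 kcal/mol in the median for that change, eight of ten between -2.6 kcal/mol and -1.3 kcal/mol: this step lies under the lower end of that span. Add the class's median to a barrier at B3LYP-D3(BJ)/def2-SVP: in eight of ten or more of these steps the sum lay within 0.9 kcal/mol of the barrier at ωB97M-V/def2-TZVP; on a next step of the class allow for as much. On this step itself 17.5 kcal/mol with the median added gives 15.8 kcal/mol, 1.0 kcal/mol from the 14.8 kcal/mol at ωB97M-V/def2-TZVP: outside that allowance.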